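On seeing `C[CH:4](C)[CH:7]=O.N/[CH:3]=[CH:6]\N>>C[CH:4](C)[C@H:3](N)[C@H:6](N)[CH:7]=O`, the forecaster thought of an alkene inserting into a carbon-carbon single bond in one four-centre event. Here, partner A is `C[CH:4](C)[CH:7]=O`, which bears C4 and C7, and partner B is `N/[CH:3]=[CH:6]\N`, which bears C3 and C6. C4 is the isopropyl carbon, with its two methyl groups, and it is bonded to C7, the aldehyde carbon. C3 and C6 are the two ends of the double bond, and each bears an amino group. C4-C7 breaks, C4-C3 and C7-C6 form, and the C6-C3 double bond drops to a single bond. As drawn on the right, C3 carries the isopropyl group and its amino group, and C6 carries the aldehyde group and its amino group.

The forecaster reasoned that this arrangement of four centres could reach no favourable orbital phase match. It concluded that the barrier should stand above what a cycloaddition with proper orbital topology would show. The forecaster judged C3 and C6 strongly nucleophilic for their amino groups and C7 the electrophilic site. It expected polar assistance to pull the barrier down somewhat, but it thought the geometry would stay unallowed. The forecaster inferred that C7-C6 should form ahead of C4-C3. It expected C7-C6 to be the shorter of the two forming bonds at the saddle point. It reasoned that an advanced bond balanced against a lagging one would make the transition state central.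

How high does the path climb? To take up the energy account, what follows is electronic energy at B3LYP-D3(BJ)/def2-SVP in the gas phase wherever nothing else is named, with each barrier counted from the separated molecules. The cost of reshaping the two molecules comes first: the electronic distortion energy of partner A at B3LYP-D3(BJ)/def2-SVP in the gas phase, 70.1 kcal/mol, is larger than that of partner B, 23.1 kcal/mol. The account then closes with the attraction between them: the 70.1 kcal/mol of electronic energy to distort partner A, the 23.1 kcal/mol of electronic energy to distort partner B and the electronic interaction energy of -50.4 kcal/mol between them add up to the barrier of 42.8 kcal/mol in electronic energy above the separated molecules at B3LYP-D3(BJ)/def2-SVP in the gas phase. The blind forecast of 65.0 kcal/mol for the barrier in electronic energy above the separated molecules at B3LYP-D3(BJ)/def2-SVP in the gas phase lies 22.2 kcal/mol over the calculated value.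

Where do the frontier orbitals stand? Partner B offers the HOMO of partner B at -5.0 eV, and partner A offers the LUMO of partner A at -0.7 eV. Across the two possible pairings, the gap from the HOMO of partner A to the LUMO of partner B, 8.3 eV, is larger than the gap from the HOMO of partner B to the LUMO of partner A, 4.2 eV. For the electron count, bond orders are Wiberg bond orders in the IAO basis and charges are IAO charges, and partner B has given up 0.48 e of charge at the transition state.

The geometry comes next. For the new bond C4-C3, the optimised structure has a C4-C3 distance of 2.52 Å at the transition state, and the forecast of 2.30 Å for C4-C3 is 0.22 Å shorter than the calculated value. The other new bond, C7-C6, comes out with a C7-C6 distance of 1.59 Å. The forecast of 2.00 Å for C7-C6 is 0.41 Å longer than the calculated value. The bond that breaks, C4-C7, goes from a C4-C7 distance of 1.51 Å at the reactant end of the path to a C4-C7 distance of 2.01 Å at the transition state. The crossing itself carries a single imaginary frequency of 495i cm-1, and of the stretching of the three forming and breaking bonds in the imaginary mode, C4-C7 makes up 74%.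

How far have the bonds come? The computed values are a C4-C3 bond order of 0.18 at the transition state, a C7-C6 bond order of 0.84 and a C4-C7 bond order of 0.53. The carbon-carbon bond of partner B shows a C6-C3 bond order of 1.02. Measured against the full change, C4-C3 has made 19% of its change in bond order, while C7-C6 has made 86% of its change in bond order. For the bond that breaks, C4-C7 has made 46% of its change in bond order. Over all three, the three forming and breaking bonds have made 50% of their change in bond order on average, and the blind forecast that the transition state would be central holds: the saddle point is central. For steps much like this one the more reliable ωB97M-V/def2-TZVP puts the barrier about 6 kcal/mol higher than B3LYP-D3(BJ)/def2-SVP does, which would make it about 49 kcal/mol for this step.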